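Which bonds change in `C[C:3]1=[CH:5][C@@H:7](C2CC2)[O:2]1>>C[C:3](/[CH:5]=[CH:7]/C1CC1)=[O:2]`, read from left to right?

The one bond that has to break is O2-C7, and no bond forms between atoms that were unconnected. The step drawn here, read from left to right, is a four-electron ring opening of a 2H-oxete. The reactant is a four-membered ring of one oxygen and three carbons, with one double bond in the ring. In it, O2 is joined to C3 and C7, and C3-C5 is the double bond. C3 carries a methyl group, C5 one hydrogen, and C7 a hydrogen and a cyclopropyl group, which makes C7 a stereocentre as drawn. The product is an open-chain enone, a methyl ketone. With O2-C7 lost, O2-C3 rises to a double bond, the ketone carbonyl. C3-C5 drops to a single bond. C5-C7 rises to a double bond, drawn trans, and C7 keeps its cyclopropyl group on that new alkene.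

The geometries come from B3LYP-D3(BJ)/def2-SVP and stay the same at both levels; reaction energies are differences between the reactant and the product, each at its lowest located minimum; the comparison is of electronic energies in the gas phase. For this step the calculation gives a reaction energy of -29.6 kcal/mol at B3LYP-D3(BJ)/def2-SVP and of -25.5 kcal/mol at ωB97M-V/def2-TZVP: the reaction energy shifts by +4.1 kcal/mol. Among the 319 steps counted for this class, the shift has its median at +4.3 kcal/mol; +2.6 kcal/mol to +5.8 kcal/mol holds eight of ten; this step is among those counted and lies inside that span. For a further step in this class, the reaction energy at ωB97M-V/def2-TZVP is estimated as the one at B3LYP-D3(BJ)/def2-SVP plus 4.3 kcal/mol, usually to within 1.7 kcal/mol, that span's farthest reach from its median; the margin tells how well the one level can stand in for the other in this class, not how accurate either is. For this step the rule yields -29.6 kcal/mol plus 4.3 kcal/mol, that is -25.3 kcal/mol, where ωB97M-V/def2-TZVP gives -25.5 kcal/mol, 0.2 kcal/mol away, inside the margin.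

How often such an estimate holds was counted on some computed cases of the class; for further cases it may hold less often.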